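`C[C:5]#[N+:8][O-:3].O=C[C:6](Cl)=[CH2:9]`

I start with the ring. Five atoms carry the change: O3, N8, C5, C6 and C9. Three of them come from `C[C:5]#[N+:8][O-:3]`, where C5 bears a methyl group, N8 has the formal positive charge and O3 the formal negative one. Two come from `O=C[C:6](Cl)=[CH2:9]`, where C6 bears the chlorine and the aldehyde group and C9 is the methylene end. The transition state has these five atoms in a ring, and its aldehyde carbonyl is s-trans to the reacting C6-C9 double bond.

Now I read the product, `C[C:5]1=[N:8][O:3][CH2:9][C@@:6]1(Cl)C=O`. C5 is joined to C6 there. O3 is joined to C9. Two bonds form: C5-C6 is a new bond, and O3-C9 is a new bond. C5-N8 drops to a double bond. C6-C9 drops to a single bond. Nothing breaks as drawn. C6 ends with four different neighbours and becomes a stereocentre.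

I write down what is open. Does the path have one stage or several? Where on it does the transition state lie? How high is the barrier? How do the two new bonds stand at each end of the path?

I need conventions. For bonds, the bond orders are of Wiberg's kind, in the IAO basis and the charges are IAO charges. For energies, the level is B3LYP-D3(BJ)/def2-SVP in the gas phase and the energies are given in electronic energy, unless something else is named; a barrier is counted from the complex of the two partners.

The stages come up for me now. In the calculation the path has a single stage. I accept that and walk the path.

I begin at the reactant end and look at the two gaps across which the partners meet, carbon to carbon and oxygen to carbon. Here, at 3% of the stretch of the path in which the bonds change the electronic energy at B3LYP-D3(BJ)/def2-SVP in the gas phase is 6.3 kcal/mol above the complex of the two partners, with C5-C6 at 2.67 Å (bond order 0.04), O3-C9 at 2.41 Å (0.09).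

Next I look for the top of the profile. On the computed path the transition state comes at 43% of the stretch of the path in which the bonds change. To place that against the bond changes, judged by how far the bond changes have come, the transition state is early.

What do the two gaps look like at that top? I read them off the geometry, where at 43% of the stretch of the path in which the bonds change the electronic energy at B3LYP-D3(BJ)/def2-SVP in the gas phase is 15.8 kcal/mol above the complex of the two partners, with C5-C6 at 2.23 Å (bond order 0.27), O3-C9 at 2.06 Å (0.36).

Now each new bond's own midpoint. For the carbon-carbon one, C5-C6 is half changed at 59% of the stretch of the path in which the bonds change. For the oxygen-carbon one, O3-C9 is half changed at 53% of that stretch.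

Then the height itself. The path's own level gives a barrier in electronic energy above the complex of the two partners at B3LYP-D3(BJ)/def2-SVP in the gas phase that comes to 15.8 kcal/mol. On the same geometries the second level yields a barrier in electronic energy above the complex of the two partners at ωB97M-V/def2-TZVP//B3LYP-D3(BJ)/def2-SVP in the gas phase that comes to 17.1 kcal/mol.

One thing is left, the product end. I look at the same two contacts once again, now as ring bonds of the five-membered heterocycle. There, at 97% of the stretch of the path in which the bonds change the electronic energy at B3LYP-D3(BJ)/def2-SVP in the gas phase is 20.0 kcal/mol below the complex of the two partners, with C5-C6 at 1.63 Å (bond order 0.88), O3-C9 at 1.55 Å (0.88).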